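How high is the barrier of the step below, and which numbers can that one phrase stand for?

The reaction as drawn is `C[S:4]Cc1ccoc1.C=C[CH2:3][Br:2]>>C=C[CH2:3][S@+:4](C)Cc1ccoc1.[Br-:2]`. The sulfur atom S4 carries a methyl group and a methylene group. That methylene group hangs on a furan ring. The carbon C3 is a methylene carbon that carries the bromine Br2 and sits next to a vinyl group. In the same step, S4-C3 forms and C3-Br2 breaks. S4 ends with three carbon groups and a formal positive charge, and Br2 ends as bromide. As drawn, from left to right, this step is a bimolecular alkylation of a sulfide by an alkyl halide to a sulfonium salt.

The structures leave several questions open. How high does the saddle point between these two sides stand? Where does the zero-point term place it, and where the enthalpy? What does the free energy give, and what do the treatment of the low modes and the standard state do to that figure? What do other levels give on the same geometries? Where does the step end?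

Unless something else is named, an energy here is an electronic energy at ωB97M-V/def2-TZVP on geometries from B3LYP-D3(BJ)/ma-def2-SVP (with p functions on hydrogen) in a conductor-like polarizable continuum model of acetonitrile, and a barrier is counted from the separated molecules; the geometries were optimised in that medium too. On that footing, the calculation finds a 15.3 kcal/mol barrier in electronic energy above the separated molecules at ωB97M-V/def2-TZVP//B3LYP-D3(BJ)/ma-def2-SVP (with p functions on hydrogen) in a conductor-like polarizable continuum model of acetonitrile.

The kinds of energy come next, starting from this bare electronic energy. With the zero-point term comes a 15.5 kcal/mol barrier in electronic energy with zero-point energy above the separated molecules at ωB97M-V/def2-TZVP//B3LYP-D3(BJ)/ma-def2-SVP (with p functions on hydrogen) in a conductor-like polarizable continuum model of acetonitrile. The enthalpy brings a 15.8 kcal/mol barrier in enthalpy above the separated molecules at ωB97M-V/def2-TZVP//B3LYP-D3(BJ)/ma-def2-SVP (with p functions on hydrogen) in a conductor-like polarizable continuum model of acetonitrile.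

The free energy of activation is the free energy of the saddle point minus that of the starting molecules, at a stated temperature and standard state. Free energy enters with a 26.6 kcal/mol barrier in free energy (harmonic, 1 atm) above the separated molecules at ωB97M-V/def2-TZVP//B3LYP-D3(BJ)/ma-def2-SVP (with p functions on hydrogen) in a conductor-like polarizable continuum model of acetonitrile. The treatment of the low modes brings a 28.0 kcal/mol barrier in free energy (low modes after Grimme, 1 atm) above the separated molecules at ωB97M-V/def2-TZVP//B3LYP-D3(BJ)/ma-def2-SVP (with p functions on hydrogen) in a conductor-like polarizable continuum model of acetonitrile. A change of standard state gives a 24.7 kcal/mol barrier in free energy (harmonic, 1 M) above the separated molecules at ωB97M-V/def2-TZVP//B3LYP-D3(BJ)/ma-def2-SVP (with p functions on hydrogen) in a conductor-like polarizable continuum model of acetonitrile. The same change on the other treatment of the low modes gives a 26.1 kcal/mol barrier in free energy (low modes after Grimme, 1 M) above the separated molecules at ωB97M-V/def2-TZVP//B3LYP-D3(BJ)/ma-def2-SVP (with p functions on hydrogen) in a conductor-like polarizable continuum model of acetonitrile.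

The level of theory is the remaining question, with the geometries kept. In the calculation, the barrier in electronic energy above the separated molecules in a conductor-like polarizable continuum model of acetonitrile, always with the saddle point and the minima on both sides as optimised at B3LYP-D3(BJ)/ma-def2-SVP (with p functions on hydrogen), comes to 6.5 kcal/mol at B3LYP-D3(BJ)/ma-def2-SVP (with p functions on hydrogen), 15.5 kcal/mol at M06-2X/def2-TZVP, 11.5 kcal/mol at PBE0-D3(BJ)/def2-TZVP and 15.3 kcal/mol at ωB97M-V/def2-TZVP.

The last question is where the step leads. The step shows a reaction energy of -8.0 kcal/mol in electronic energy between the minima at the two ends of the path at B3LYP-D3(BJ)/ma-def2-SVP (with p functions on hydrogen) in a conductor-like polarizable continuum model of acetonitrile. The step also has a reaction energy of -8.3 kcal/mol in electronic energy between the minima at the two ends of the path at ωB97M-V/def2-TZVP//B3LYP-D3(BJ)/ma-def2-SVP (with p functions on hydrogen) in a conductor-like polarizable continuum model of acetonitrile.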